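How high is the barrier for this loss of hydrogen, and how much does the number depend on the level of theory?

Start with the ring of atoms in which the bonds change: at the saddle point of `C[CH:1]=[C:2]=[C:3](C)[CH3:6]>>C[C:1]#[C:2][C:3](C)=[CH2:6].[H][H]` the reacting atoms form a ring of six atoms, H1, C1, C2, C3, C6 and H6. Now take the reactant atom by atom. C2 is double-bonded to both C1 and C3. C1 bears H1 and a methyl group, while C3 bears a methyl group and the methyl carbon C6, which carries H6.

Read across the arrow next. H1-H6 forms, and C1-H1 and C6-H6 break, all in the same step. C6-C3 rises to a double bond, C3-C2 drops to a single bond, and C1-C2 becomes a triple bond.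

The saddle point and the minima on both sides were optimised at B3LYP-D3(BJ)/def2-SVP, and every other level here is a single point on those geometries. Two questions are open. How high is the saddle point above the reactant end of the path? And how far does that number differ from level to level?

We need a reference for the answers. Energies are given in electronic energy at B3LYP-D3(BJ)/def2-SVP in the gas phase, unless something else is named, and a barrier is counted from the minimum at the reactant end of the path.

Begin with the shifts. At B3LYP-D3(BJ)/def2-SVP, in electronic energy, the D3(BJ) dispersion term lowers the barrier, counted from the minimum at the reactant end of the path, by 2.4 kcal/mol. Two levels remain, and each changes both functional and basis set at once. In electronic energy in the gas phase, the change from B3LYP-D3(BJ)/def2-SVP to M06-2X/def2-TZVP//B3LYP-D3(BJ)/def2-SVP raises the barrier, counted from the minimum at the reactant end of the path, by 5.1 kcal/mol. The same question goes to the remaining level. In electronic energy in the gas phase, the change from B3LYP-D3(BJ)/def2-SVP to ωB97M-V/def2-TZVP//B3LYP-D3(BJ)/def2-SVP raises the barrier, counted from the minimum at the reactant end of the path, by 4.9 kcal/mol.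

So how high is the saddle point itself? On the geometries optimised at B3LYP-D3(BJ)/def2-SVP, the saddle point's and those of the minima on both sides, the barrier in electronic energy above the minimum at the reactant end of the path in the gas phase comes to 73.3 kcal/mol at B3LYP-D3(BJ)/def2-SVP, 75.7 kcal/mol at B3LYP/def2-SVP, 78.5 kcal/mol at M06-2X/def2-TZVP and 78.2 kcal/mol at ωB97M-V/def2-TZVP.

How do the two ends of the path lie against each other? The calculation finds a reaction energy of 35.7 kcal/mol in electronic energy between the minima at the two ends of the path at B3LYP-D3(BJ)/def2-SVP in the gas phase. With the dispersion term left out, there is a reaction energy of 35.2 kcal/mol in electronic energy between the minima at the two ends of the path at B3LYP/def2-SVP//B3LYP-D3(BJ)/def2-SVP in the gas phase. Next stands a reaction energy of 33.1 kcal/mol in electronic energy between the minima at the two ends of the path at M06-2X/def2-TZVP//B3LYP-D3(BJ)/def2-SVP in the gas phase. The remaining level has a reaction energy of 35.0 kcal/mol in electronic energy between the minima at the two ends of the path at ωB97M-V/def2-TZVP//B3LYP-D3(BJ)/def2-SVP in the gas phase.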